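What stands on the reacting atoms? The reactants are `C/[CH:4]=[CH:6]\O` and `N[CH:3]=[O:7]`. In the first, C4 bears a methyl group and C6 a hydroxyl group, and the two carbons are drawn with a double bond. In the second, C3 bears an amino group and is drawn with a double bond to O7.

Which bonds have to change? The product `C[C@@H:4]1[C@H:3](N)[O:7][C@@H:6]1O` holds a ring of four atoms, made of C4, C3, O7 and C6. To close it, C4-C3 forms and C6-O7 forms. C6-C4 drops to a single bond, and C3-O7 drops to a single bond. The four reacting atoms also make up a ring of four at the saddle point.

What would one expect from the drawing alone? The forecaster reasoned that a closure of two double bonds into a small ring with both new bonds equally developed should be unfavourable. It reasoned that the saddle point would escape this by becoming uneven and polar. The forecaster thought that the hydroxyl group pushes electron density toward C4, and that the methyl group would add to it, though it was probably mistaken about the methyl group, which tends to polarise the double bond toward C6 instead. To the forecaster, C3 was the site that would accept this density, with negative charge gathering on O7. The forecaster expected C4-C3 to be a partly made bond at the saddle point, and it expected C6-O7 to be clearly longer. The forecaster concluded that C4-C3 would be the further developed of the two. On the energy, the forecaster argued that the polar character should help, but that bending two double bonds into a small ring without any solvent would remain costly.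

How long are the new bonds at the saddle point? The calculation gives C4-C3 at 1.93 Å and C6-O7 at 2.01 Å at the transition state. For the carbon-carbon contact, the forecast of 2.02 Å for C4-C3 came out 0.09 Å too long, which counts as a hit. For the carbon-oxygen contact, the forecast of 2.30 Å for C6-O7 came out 0.29 Å too long.

How far has each bond come? A word on terms is needed here: by bond order is meant the Wiberg bond order in the IAO basis, by charge the IAO charge, at B3LYP-D3(BJ)/def2-SVP on the data set's geometries. On the two new bonds, C4-C3 stands at 53% of its change in bond order at the transition state, and C6-O7 stands at 34% of its change in bond order. The blind forecast that C4-C3 would be further along than C6-O7 at the transition state has the numbers leaning in its favour: they put C4-C3 ahead, though not by enough on every measure for a firm call. The two former double bonds show a C6-C4 bond order of 1.20 at the transition state and a C3-O7 bond order of 1.19.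

Where does the charge sit in the ring? The calculation puts -0.27 e on C4 and 0.26 e on C6. On the other partner it puts 0.30 e on C3 and -0.63 e on O7.

Which side does the saddle point look like? By the calculation, the two forming bonds have made 43% of their change in bond order on average, and this is a central transition state.

How high is the barrier? For the energies, the level is B3LYP-D3/TZVP in the gas phase and the energies are given in electronic energy, unless something else is named; a barrier is counted from the separate reactants, each as the data set optimised it on its own. The energies are the RGD1 data set's own, at B3LYP-D3/TZVP; the set assigned the saddle point to this reaction with a trained classifier and reports no path followed from it at a DFT level; bond orders and charges are ours, at B3LYP-D3(BJ)/def2-SVP on the data set's geometries. The calculation gives a barrier of 49.4 kcal/mol in electronic energy at B3LYP-D3/TZVP in the gas phase (above the separate reactants, each as the data set optimised it on its own). Against this number, the blind forecast of 39.0 kcal/mol for the barrier in electronic energy at B3LYP-D3/TZVP in the gas phase (above the separate reactants, each as the data set optimised it on its own) came out 10.4 kcal/mol too low.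

How do the two sides compare? The calculation gives a reaction energy of 6.2 kcal/mol in electronic energy at B3LYP-D3/TZVP in the gas phase (between the molecules of the two sides, each as the data set optimised it on its own). For the opening of the ring back to the two reactants it gives a 43.2 kcal/mol reverse barrier in electronic energy at B3LYP-D3/TZVP in the gas phase (above the product as the data set optimised it on its own).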